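Question: for the endo cycloaddition of `Brc1ccco1` to `O=C1C=CC(=O)C(F)=C1`, how high is the barrier, and what does each level of theory give for it?

Start with the structures as drawn. In the labelled furan `Br[c:9]1o[cH:5][cH:7][cH:1]1`, the ring oxygen is flanked by C9 and C5. C9 carries the bromine atom, while C5, C7 and C1 each carry a hydrogen. In the labelled quinone `O=C1C=C(F)C(=O)[CH:6]=[CH:8]1`, C6 and C8 are joined by a double bond, and each of them sits next to a carbonyl group. The fluorine atom stands on the other double bond of that ring, which takes no part. The carbonyl carbon next to C6 is the one bonded to the fluorine-bearing carbon.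

The product `O=C1C=C(F)C(=O)[C@H:6]2[C@:9]3(Br)O[C@@H:5]([CH:7]=[CH:1]3)[C@@H:8]12` tells which bonds change. C9-C6 forms and C5-C8 forms. C9-C1 drops to a single bond, C7-C5 drops to a single bond, and C6-C8 drops to a single bond, while C1-C7 rises to a double bond. The bromine thus ends on a bridgehead carbon that is also bonded to the bridging oxygen. At the saddle point the reacting atoms form a ring of six atoms, and the approach is endo.

What does this passage cost, what does the reaction give back, and how does the answer depend on the level chosen? A convention comes before any energy: the level is B3LYP-D3(BJ)/def2-SVP in the gas phase and the energies are given in electronic energy, unless something else is named; a barrier is counted from the separated molecules. The saddle point and the minima on both sides were optimised there, and every other level is a single point on those geometries.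

For the geometry's own level the calculation finds an 11.1 kcal/mol barrier in electronic energy above the separated molecules at B3LYP-D3(BJ)/def2-SVP in the gas phase. The product side comes with a reaction energy in electronic energy between the separate, relaxed molecules of the two sides at B3LYP-D3(BJ)/def2-SVP in the gas phase that comes to -8.6 kcal/mol.

Now the other levels, by name. With the same basis set, in electronic energy in the gas phase, the change from B3LYP-D3(BJ)/def2-SVP to PBE0-D3(BJ)/def2-SVP//B3LYP-D3(BJ)/def2-SVP lowers the barrier, counted from the separated molecules, by 4.3 kcal/mol. Next, in electronic energy in the gas phase, the change from B3LYP-D3(BJ)/def2-SVP to ωB97X-D/def2-SVP//B3LYP-D3(BJ)/def2-SVP raises the barrier, counted from the separated molecules, by 1.7 kcal/mol. For that name with the triple-zeta basis set, in electronic energy in the gas phase, the change from B3LYP-D3(BJ)/def2-SVP to ωB97X-D/def2-TZVP//B3LYP-D3(BJ)/def2-SVP raises the barrier, counted from the separated molecules, by 5.6 kcal/mol. Then, in electronic energy in the gas phase, the change from B3LYP-D3(BJ)/def2-SVP to ωB97M-V/def2-TZVP//B3LYP-D3(BJ)/def2-SVP raises the barrier, counted from the separated molecules, by 2.8 kcal/mol. As the remaining entry, in electronic energy in the gas phase, the change from B3LYP-D3(BJ)/def2-SVP to M06-2X/def2-TZVP//B3LYP-D3(BJ)/def2-SVP raises the barrier, counted from the separated molecules, by 3.8 kcal/mol.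

The full answer to the question of height stands side by side: the barrier in electronic energy above the separated molecules in the gas phase, always with the saddle point and the minima on both sides as optimised at B3LYP-D3(BJ)/def2-SVP, comes to 11.1 kcal/mol at B3LYP-D3(BJ)/def2-SVP, 14.9 kcal/mol at M06-2X/def2-TZVP, 6.7 kcal/mol at PBE0-D3(BJ)/def2-SVP, 13.9 kcal/mol at ωB97M-V/def2-TZVP, 12.7 kcal/mol at ωB97X-D/def2-SVP and 16.6 kcal/mol at ωB97X-D/def2-TZVP.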